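Student: When this ring opens, which bonds change between which atoms, and how far is the barrier of such a step corrected?

Tutor: Read the groups at the reacting atoms off the drawn reaction: `C[N@@+:2]1(NN)[CH-:1][C@@H:8]1O>>C[N:2](NN)/[CH:1]=[CH:8]\O`. The class of this step gathers steps that start from one molecule, drawn from a public data set and recomputed at one level, in each of which, as here, a carbon-nitrogen bond breaks and a carbon-carbon single bond becomes a double bond. The class takes in which changing bonds share an atom and leaves out all else in a structure; in size the members go up to 10 non-hydrogen atoms.

The reactant is a three-membered ring of one nitrogen and two carbons, and it carries two formal charges of opposite sign. N2 holds the positive charge and, beyond its two ring bonds, bears a methyl group and a hydrazinyl group, attached through its inner nitrogen. C1 holds the negative charge and bears one hydrogen beside its ring bonds to N2 and C8. C8 bears one hydrogen and a hydroxyl group, and it is the one ring carbon with an oxygen on it. C1, the negatively charged carbon, is directly bonded to C8.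

Now the changes. N2-C8 breaks, and the ring opens at that bond. C1-C8 rises to a double bond. The product is an open-chain isomer of the reactant, and neutral: both formal charges are gone. What is new in it is the double bond, with N2 on C1 and the hydroxyl group on C8, drawn on the same side of that double bond, which makes the product an enol.

The two barriers told here count from the minimum at the reactant end of the path; in this class one molecule passes through the saddle point; all at B3LYP-D3(BJ)/def2-SVP in the gas phase, the geometries and harmonic frequencies too. A barrier with zero-point energy is the electronic barrier plus the change in the energy that vibrations retain at absolute zero. In electronic energy the barrier is 9.2 kcal/mol, with zero-point energy 8.0 kcal/mol: this step's correction comes to -1.2 kcal/mol. 74 of this class's steps give a median correction of -1.1 kcal/mol; their middle four fifths span -1.4 kcal/mol to -0.7 kcal/mol; the step told here lies inside that range. For a further step of the class: its electronic barrier less 1.1 kcal/mol, margin 0.4 kcal/mol: enough in at least four of five counted steps. What the median correction gives here, 8.1 kcal/mol, misses the computed 8.0 kcal/mol by 0.1 kcal/mol: inside the margin.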